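`F/[CH:5]=[CH:1]/[CH:7]=[CH2:8].c1coc([CH:4]=[O:9])n1`

Fluorine sits on C5, one end of the diene chain C5, C1, C7, C8, and the other end, C8, is a methylene end. The aldehyde carbon C4 carries an oxazole ring, and the aldehyde oxygen is O9. The step as drawn is `F/[CH:5]=[CH:1]/[CH:7]=[CH2:8].c1coc([CH:4]=[O:9])n1>>F[C@H:5]1[CH:1]=[CH:7][CH2:8][O:9][C@@H:4]1c1ncco1`. The step drawn here, read from left to right, is a hetero-Diels-Alder reaction of a diene with a heterodienophile. Two bonds form, C5-C4 and C8-O9, and they close a six-membered ring that holds O9. The transition state is exo, with the reacting atoms in a ring of six.

The forecaster reasoned that the oxazole ring would pull density out of the aldehyde. The forecaster judged that the pairing of C4 with C5 and of C8 with O9 would be less than ideal as a polar match. Fluorine should also weaken the diene as a donor by induction. The forecaster expected a barrier somewhat higher than that of the best-matched orientation. For the overall change, the forecaster reasoned that two pi bonds would be traded for two sigma bonds and one remaining alkene pi bond. It reasoned that the aldehyde would lose conjugation with the oxazole ring. The step was expected to run moderately downhill.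

The level is ωB97M-V/def2-TZVP//B3LYP-D3(BJ)/def2-SVP in the gas phase, the energies are given in electronic energy and a barrier is counted from the separated molecules, unless something else is named. The calculation gives a 25.9 kcal/mol barrier above the separated molecules, in electronic energy at ωB97M-V/def2-TZVP//B3LYP-D3(BJ)/def2-SVP in the gas phase. The blind forecast of 27.0 kcal/mol for the barrier in electronic energy above the separated molecules at ωB97M-V/def2-TZVP//B3LYP-D3(BJ)/def2-SVP in the gas phase lies 1.1 kcal/mol over the calculated value and counts as a hit.

The same saddle point carries other numbers once the kind of energy changes. The first rung of this ladder is a 27.7 kcal/mol barrier above the separated molecules, in electronic energy with zero-point energy at ωB97M-V/def2-TZVP//B3LYP-D3(BJ)/def2-SVP in the gas phase. The enthalpy of activation is the heat content of the transition state minus that of the separated molecules, with zero-point and thermal motion included. The next rung is a 26.7 kcal/mol barrier above the separated molecules, in enthalpy at ωB97M-V/def2-TZVP//B3LYP-D3(BJ)/def2-SVP in the gas phase. Free energy enters with a 40.7 kcal/mol barrier above the separated molecules, in free energy (harmonic, 1 atm) at ωB97M-V/def2-TZVP//B3LYP-D3(BJ)/def2-SVP in the gas phase. The low-mode treatment then yields a 41.4 kcal/mol barrier above the separated molecules, in free energy (low modes after Grimme, 1 atm) at ωB97M-V/def2-TZVP//B3LYP-D3(BJ)/def2-SVP in the gas phase. At the other standard state, the low-mode treatment yields a 39.5 kcal/mol barrier above the separated molecules, in free energy (low modes after Grimme, 1 M) at ωB97M-V/def2-TZVP//B3LYP-D3(BJ)/def2-SVP in the gas phase.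

The level of theory is the next thing to vary. Keeping the structures of the saddle point and of the minima on both sides as B3LYP-D3(BJ)/def2-SVP gave them, the barrier in electronic energy above the separated molecules in the gas phase is 20.0 kcal/mol at B3LYP-D3(BJ)/def2-SVP, 27.1 kcal/mol at B3LYP/6-31G(d), 21.7 kcal/mol at M06-2X/6-31G(d), 24.1 kcal/mol at ωB97X-D/def2-SVP and 25.9 kcal/mol at ωB97M-V/def2-TZVP.

Solvent models come last. For the first solvent, the barrier, counted from the separated molecules, rises by 1.4 kcal/mol on the way from the gas phase into a conductor-like polarizable continuum model of acetonitrile, at B3LYP-D3(BJ)/def2-SVP, in electronic energy. For the second solvent, the barrier, counted from the separated molecules, moves by 0.8 kcal/mol on the way from the gas phase into a conductor-like polarizable continuum model of toluene, at B3LYP-D3(BJ)/def2-SVP, in electronic energy: the two values count as about the same.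

The step ends in a reaction energy that comes to -27.3 kcal/mol between the minima at the two ends of the path, in electronic energy at ωB97M-V/def2-TZVP//B3LYP-D3(BJ)/def2-SVP in the gas phase. The blind forecast of -17.0 kcal/mol for the reaction energy in electronic energy between the separate, relaxed molecules of the two sides at ωB97M-V/def2-TZVP//B3LYP-D3(BJ)/def2-SVP in the gas phase lies 10.8 kcal/mol over the calculated value.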